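`c1ccc(O[C@H:8]([CH2:2][CH:7]=[CH2:5])[CH:3]=[CH2:1])cc1`

Look at the carbon labelled C8 in the starting material and tell me what it carries. It bears a phenoxy group through its oxygen, one hydrogen, a vinyl group made of C3 and C1, and an allyl group made of C2, C7 and C5. Next to C8, then, you have C3, a double-bond carbon with one hydrogen, and C2, a methylene carbon. Here is the reaction as drawn: `c1ccc(O[C@H:8]([CH2:2][CH:7]=[CH2:5])[CH:3]=[CH2:1])cc1>>c1ccc(O/[CH:8]=[CH:3]/[CH2:1][CH2:5][CH:7]=[CH2:2])cc1`.

What joins the two double bonds? Walk along the chain from one end: C1, C3, C8, C2, C7, C5. You have six carbons, a double bond at each end, and the single bond C2-C8 in the middle. C1 and C5 are the two methylene ends of that chain.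

So what has to happen? C5-C1 forms and C2-C8 breaks. C7-C2 rises to a double bond and C8-C3 rises to a double bond, while C5-C7 drops to a single bond and C3-C1 drops to a single bond. At the transition state these reacting atoms form a ring of six atoms, a chair.

What do you hold at the end? The oxygen still sits on C8, but C8 is now a double-bond carbon, and the product is an enol ether, drawn with the oxygen and C1 on opposite sides of C8-C3. C1 and C5 are methylene carbons in the product, and C7-C2 is a terminal double bond. Count the double bonds of the chain: two on the left, two on the right.

No structure was relaxed in a solvent: each number there rests on single points at the gas-phase geometries and is set against the gas phase; energies are electronic, at B3LYP-D3(BJ)/def2-SVP, the barrier counted from the minimum at the reactant end of the path; 0.5 kcal/mol or less counts as about the same. The calculation gives this step a barrier of 30.6 kcal/mol in the gas phase. Acetonitrile raises the barrier by 0.6 kcal/mol in the conductor-like model and raises it by 0.3 kcal/mol in SMD: the second counts as about the same as in the gas phase. Toluene raises the barrier by 0.3 kcal/mol in the conductor-like model and lowers it by 0.1 kcal/mol in SMD: both count as about the same as in the gas phase. In the conductor-like model the barrier comes out about the same in acetonitrile and in toluene: 0.3 kcal/mol apart. Charges are IAO charges. The labelled atoms are the chain carbons C1, C3, C8, C2, C7 and C5, where C5-C1 forms, C2-C8 breaks, C7-C2 rises to a double bond, C8-C3 rises to a double bond, C5-C7 drops to a single bond and C3-C1 drops to a single bond. The labelled atoms bear about as much charge, whatever its sign, at the transition state as at the reactant end of the path. Of every 100 steps computed alike whose labelled atoms bear about as much charge, signs aside, at the transition state, acetonitrile in the conductor-like model lowers the barrier in 55, leaves it about the same in 33 and raises it in 12: this step is one of the 12 with the higher barrier; in SMD acetonitrile leaves this step's barrier about the same. With the geometries unchanged, a better level, ωB97M-V/def2-TZVP, gives this step a gas-phase barrier of 37.9 kcal/mol.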